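In `C[S:3]CC1OCCO1.C1C[CH:9]([Cl:1])C1>>C[S@+:3](CC1OCCO1)[CH:9]1CCC1.[Cl-:1]`, S3 carries a methyl group and a methylene group. That methylene group leads on to a ring of five atoms, two of them oxygen. The other partner is a ring of four carbon atoms. C9 is the ring carbon that bears Cl1 and one hydrogen, and its two ring neighbours are methylene groups. On the right side of the arrow S3 bears three carbon groups and a formal positive charge, and Cl1 stands alone as chloride. S3-C9 forms and C9-Cl1 breaks.

As drawn, from left to right, this step is a bimolecular alkylation of a sulfide by an alkyl halide to a sulfonium salt.

The forecaster reasoned that S3 would enter at C9 on the side opposite Cl1. It thought that the small internal angle of the ring would resist the flattening of C9 that this entry would require, so the barrier should exceed that of an open-chain secondary chloride. The forecaster reasoned that charge would have to develop before S3-C9 was well formed, so C9-Cl1 should stretch ahead of it. The transition state should then be late and look more like the products than the reactants. A single saddle point was expected as well, with no intermediate on the way.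

Now for the path itself. Barriers are counted from the complex of the two partners; unless something else is named they are given in electronic energy, in a conductor-like polarizable continuum model of acetonitrile, at B3LYP-D3(BJ)/ma-def2-SVP (with p functions on hydrogen); the geometries were optimised in that medium too. The charges are IAO charges and the bond orders are of Wiberg's kind, in the IAO basis.

How long are S3-C9 and C9-Cl1 near the start of the stretch? The calculation finds that at 1% of the stretch of the path in which the bonds change the electronic energy at B3LYP-D3(BJ)/ma-def2-SVP (with p functions on hydrogen) in a conductor-like polarizable continuum model of acetonitrile is 7.4 kcal/mol above the complex of the two partners, with S3-C9 at 3.16 Å (bond order 0.02), C9-Cl1 at 2.00 Å (0.84).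

Where does the transition state lie? The transition state comes at 50% of the stretch of the path in which the bonds change. The blind forecast that the transition state would be late does not hold: the two forming and breaking bonds have made 51% of their change in bond order at the transition state, on average: by that measure (under 40% early, over 60% late) it is central; where it lies on the way, in per cent of the stretch, is another measure.

How high is that saddle point? In the calculation, its height comes out as a 30.4 kcal/mol barrier in electronic energy above the complex of the two partners at ωB97M-V/def2-TZVP//B3LYP-D3(BJ)/ma-def2-SVP (with p functions on hydrogen) in a conductor-like polarizable continuum model of acetonitrile. The path's own figure is a 22.3 kcal/mol barrier in electronic energy above the complex of the two partners at B3LYP-D3(BJ)/ma-def2-SVP (with p functions on hydrogen) in a conductor-like polarizable continuum model of acetonitrile. The blind forecast of 27.0 kcal/mol for the barrier in electronic energy above the complex of the two partners at B3LYP-D3(BJ)/ma-def2-SVP (with p functions on hydrogen) in a conductor-like polarizable continuum model of acetonitrile lies 4.7 kcal/mol over the calculated value.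

Do S3-C9 and C9-Cl1 change together or one after the other? The blind forecast that C9-Cl1 would change before S3-C9 along the path has the numbers leaning for it: the bond orders put C9-Cl1 ahead, though not by enough on every measure for a firm call. As for the shape of the profile, the forecast that the path would run in one stage holds: the path has a single stage.

The next look goes to S3-C9 and C9-Cl1 on the far side of the transition state. In the calculation, at 74% of the stretch of the path in which the bonds change the electronic energy at B3LYP-D3(BJ)/ma-def2-SVP (with p functions on hydrogen) in a conductor-like polarizable continuum model of acetonitrile is 17.6 kcal/mol above the complex of the two partners, with S3-C9 at 2.35 Å (bond order 0.61), C9-Cl1 at 2.87 Å (0.09). The point at 74% of that stretch is not the path's end: its energy stands 21.7 kcal/mol above the minimum at the product end of the path. The calculation gives a reaction energy in electronic energy between the minima at the two ends of the path at B3LYP-D3(BJ)/ma-def2-SVP (with p functions on hydrogen) in a conductor-like polarizable continuum model of acetonitrile that comes to -4.1 kcal/mol.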